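The forecaster saw the drawn structures, the bonds that change, the level and the medium. It saw no computed length, energy or bond order. The step as drawn is `C[C:5]1=[N+:7]([O-:3])CCC1.CS[C:1]#[C:4]C>>CS[C:1]1=[C:4](C)[O:3][N:7]2CCC[C@:5]21C`. As drawn, from left to right, this step is a 1,3-dipolar cycloaddition of a nitrone to an alkyne. Partner A is `C[C:5]1=[N+:7]([O-:3])CCC1`, which bears O3, C5 and N7, and partner B is `C[C:4]#[C:1]SC`, which bears C1 and C4.

Start with what the drawing shows. Partner A is a five-membered ring in which C5 carries a methyl group and is double-bonded to N7. N7 carries the positive formal charge and O3 the negative one. Partner B has a triple bond between C1 and C4, with a methylthio group on C1 and a methyl group on C4. Two bonds form: C5-C1 and O3-C4. In the product, C1 and C4 are joined by a double bond, and N7 and O3 by a single one, while C5-N7 has dropped from a double to a single bond. C5 ends up with a methyl group, a ring carbon, N7 and C1 around it. The new five-membered ring of C5, C1, C4, O3 and N7 shares the C5-N7 bond with the old ring.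

The forecaster reasoned that the methylthio group would feed electrons into the triple bond and help carry positive charge at C1. It reasoned that O3 would attack C4 and that the bond at C1 would trail. The forecaster also thought that a methyl group and two ring bonds on C5 would keep C1 at a distance. It therefore expected O3-C4 to be the more advanced bond and C5-C1 to stay clearly longer. For the height of the step, the forecaster reasoned that C5 would end up quaternary and that the alkyne would be only moderately activated, and it thought both would raise the barrier. It also expected the complex to sit slightly below the separated partners, which would add a little to a barrier counted from there. The forecaster expected both new bonds to be still some way from their final lengths and the alkyne to have only begun to bend; it concluded that the transition state would be central.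

Now the optimised saddle point, beginning at the carbon end of the new ring. This structure has C5-C1 at 2.26 Å at the transition state. The forecast of 2.35 Å for C5-C1 turned out 0.09 Å too long, which counts as a hit. On the oxygen side, the same structure has O3-C4 at 2.03 Å. The forecast of 1.95 Å for O3-C4 turned out 0.08 Å too short, which counts as a hit. For scale, the finished ring has C5-C1 at 1.52 Å at the product end of the path and O3-C4 at 1.35 Å.

Where on the path does this structure sit? Lengths alone leave that open, and bond orders help. Here, by bond order is meant the Wiberg bond order in the IAO basis, by charge the IAO charge, at B3LYP-D3(BJ)/def2-SVP. The bond order of C5-C1 at the transition state, 0.30, and that of O3-C4, 0.34, are about the same. The bonds of the old frameworks stand at a bond order of 1.35 for C5-N7 at the transition state, a bond order of 1.21 for N7-O3 and a bond order of 2.33 for C1-C4. C5-C1 has covered 31% of the way to its product bond order, and O3-C4 has covered 32% of the way to its product bond order. On average the two forming bonds stand at 31% of their change in bond order. The two new bonds show a synchronicity of 0.98 at the transition state. The blind forecast that the transition state would be central does not hold: the transition state is early. The path has a single stage.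

Energies come next, and the level is ωB97M-V/def2-TZVP//B3LYP-D3(BJ)/def2-SVP in the gas phase, the energies are given in electronic energy and a barrier is counted from the complex of the two partners, unless something else is named. The separate partners have these frontier orbitals: partner A has the HOMO of partner A at -5.5 eV at B3LYP-D3(BJ)/def2-SVP and the LUMO of partner A at -0.2 eV at B3LYP-D3(BJ)/def2-SVP, and partner B has the HOMO of partner B at -5.8 eV at B3LYP-D3(BJ)/def2-SVP and the LUMO of partner B at 0.2 eV at B3LYP-D3(BJ)/def2-SVP. The gap from the HOMO of partner A to the LUMO of partner B at B3LYP-D3(BJ)/def2-SVP, 5.7 eV, and the gap from the HOMO of partner B to the LUMO of partner A at B3LYP-D3(BJ)/def2-SVP, 5.6 eV, are about the same.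

What does it cost to bend the two molecules into shape, and what comes back when they meet? The electronic distortion energy of partner B at B3LYP-D3(BJ)/def2-SVP in the gas phase, 13.3 kcal/mol, is smaller than that of partner A, 14.4 kcal/mol. The 14.4 kcal/mol of electronic energy to distort partner A, the 13.3 kcal/mol of electronic energy to distort partner B and the electronic interaction energy of -21.8 kcal/mol between them add up to the barrier of 5.9 kcal/mol in electronic energy above the separated molecules at B3LYP-D3(BJ)/def2-SVP in the gas phase.

Over the whole step, the calculation gives a reaction energy of -41.9 kcal/mol in electronic energy between the minima at the two ends of the path at ωB97M-V/def2-TZVP//B3LYP-D3(BJ)/def2-SVP in the gas phase. The height of the step, in the end, is a barrier that comes to 18.4 kcal/mol in electronic energy above the complex of the two partners at ωB97M-V/def2-TZVP//B3LYP-D3(BJ)/def2-SVP in the gas phase. The blind forecast of 17.0 kcal/mol for the barrier in electronic energy above the complex of the two partners at ωB97M-V/def2-TZVP//B3LYP-D3(BJ)/def2-SVP in the gas phase turned out 1.4 kcal/mol too low, which counts as a hit.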